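What the forecaster looked at first was the two ends of this reaction, `CCc1cccc([C:6]#[N+:1][S-:9])c1.Cl[C:5]#[CH:8]>>CCc1cccc(-[c:6]2[n:1][s:9][c:5](Cl)[cH:8]2)c1`. The step drawn here, read from left to right, is a 1,3-dipolar cycloaddition of a nitrile sulfide to an alkyne. Partner A is `CCc1cccc([C:6]#[N+:1][S-:9])c1`, which bears N1, C6 and S9, and partner B is `[CH:8]#[C:5]Cl`, which bears C5 and C8. Before any number, a plain reading of the drawing helps. C6, N1 and S9 form a chain with S9 at its end, and C6 carries the benzene ring with the ethyl group on it. Partner B has chlorine on C5 and hydrogen on C8. The product on the right has a five-membered ring. Two bonds form, C6-C8 and S9-C5.

The forecaster reasoned that partner A would be a reactive, high-energy molecule and that the ring product would make the step strongly exergonic. From there the forecaster concluded that the transition state would be early, with both new bonds still long. The two distances were not expected to be equal. The forecaster argued that C6-C8 should be the shorter one, mistaking C6 for the more nucleophilic end, which in a nitrile sulfide is the sulfur, and taking C8 to be the more electrophilic alkyne carbon. S9-C5 was expected to stay longer, because sulfur should form long bonds and the chlorine on C5 should retard approach there. For the height of the climb, the forecaster reasoned that the cost of assembling the transition state from the complex would come on top of the intrinsic electronic barrier. A free-energy barrier clearly above the electronic one was what it expected.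

Now to what the calculation holds. The path runs in one stage, through a saddle point with a single imaginary frequency of 393i cm-1. On the carbon side the geometry has a C6-C8 distance of 2.32 Å at the transition state, and the forecast of 2.20 Å for C6-C8 is 0.12 Å shorter than the calculated value and counts as a hit. At the sulfur end the structure shows an S9-C5 distance of 2.75 Å. The forecast of 2.45 Å for S9-C5 is 0.30 Å shorter than the calculated value. For scale, the finished ring has a C6-C8 distance of 1.44 Å at the product end of the path and an S9-C5 distance of 1.74 Å.

A chemist's next check is how the atoms move at the saddle point. Here C6-C8 makes up 68% of the stretching of the two forming bonds in the imaginary mode, and S9-C5 makes up 32% of the stretching of the two forming bonds in the imaginary mode.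

Distances alone leave open how much bonding is present, so the bond orders come next. Charges are IAO charges and bond orders are Wiberg bond orders in the IAO basis, at B3LYP-D3(BJ)/def2-SVP. The bond order of C6-C8 at the transition state, 0.22, and that of S9-C5, 0.21, are about the same. The two bonds drawn as triple on the left stand at a C6-N1 bond order of 2.17 at the transition state and a C8-C5 bond order of 2.58. The two forming bonds have made 18% of their change in bond order on average, and at the transition state, C6-C8 and S9-C5 are about equally far along. On the character of the saddle point, the blind forecast that the transition state would be early holds: this is an early transition state.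

Then the orbitals of the two molecules. Partner A has the HOMO of partner A at -5.7 eV at B3LYP-D3(BJ)/def2-SVP and the LUMO of partner A at -1.9 eV at B3LYP-D3(BJ)/def2-SVP. Partner B has the HOMO of partner B at -7.5 eV at B3LYP-D3(BJ)/def2-SVP and the LUMO of partner B at 0.9 eV at B3LYP-D3(BJ)/def2-SVP. Setting one against the other, the gap from the HOMO of partner B to the LUMO of partner A at B3LYP-D3(BJ)/def2-SVP, 5.7 eV, is smaller than the gap from the HOMO of partner A to the LUMO of partner B at B3LYP-D3(BJ)/def2-SVP, 6.6 eV.

That leaves the energies. In what comes now, energies are given in free energy (harmonic, 1 M) at ωB97M-V/def2-TZVP//B3LYP-D3(BJ)/def2-SVP in the gas phase, unless something else is named, and a barrier is counted from the complex of the two partners. The cost of bending the two molecules into shape and the return from their contact can be read together: the 11.9 kcal/mol of electronic energy to distort partner A, the 9.1 kcal/mol of electronic energy to distort partner B and the electronic interaction energy of -12.5 kcal/mol between them add up to the barrier of 8.5 kcal/mol in electronic energy above the separated molecules at B3LYP-D3(BJ)/def2-SVP in the gas phase. Of the two bending costs, the electronic distortion energy of partner A at B3LYP-D3(BJ)/def2-SVP in the gas phase, 11.9 kcal/mol, is larger than that of partner B, 9.1 kcal/mol. Over the whole step the calculation has a reaction energy in free energy (harmonic, 1 M) between the minima at the two ends of the path at ωB97M-V/def2-TZVP//B3LYP-D3(BJ)/def2-SVP in the gas phase that comes to -77.3 kcal/mol. The climb itself comes out as a 19.8 kcal/mol barrier in free energy (harmonic, 1 M) above the complex of the two partners at ωB97M-V/def2-TZVP//B3LYP-D3(BJ)/def2-SVP in the gas phase. The blind forecast of 19.0 kcal/mol for the barrier in free energy (harmonic, 1 M) above the complex of the two partners at ωB97M-V/def2-TZVP//B3LYP-D3(BJ)/def2-SVP in the gas phase lies 0.8 kcal/mol under the calculated value and counts as a hit.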